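The ring of atoms in which the bonds change belongs to the saddle point of `N#CC[N:6]=[N+:7]=[N-:1].CN(C)[CH:4]=[CH2:2]>>CN(C)[C@H:4]1[N:1]=[N:7][N:6](CC#N)[CH2:2]1`, and it has five members. Read round the ring, they stand in the order N6, N7, N1, C4, C2.

What does each partner bring to that ring? The azide `N#CC[N:6]=[N+:7]=[N-:1]` brings a chain of three nitrogens. N6 carries the cyanomethyl group, N7 is the middle atom with the formal positive charge, and N1 is the end atom with the formal negative charge. The alkene `[CH2:2]=[CH:4]N(C)C` brings two carbons: C4 carries the dimethylamino group, and C2 is the methylene end.

Which atoms end up joined? Both ends of the nitrogen chain find a carbon, and the drawn product tells which finds which. N6, with the cyanomethyl group, is bonded to the methylene carbon C2. N1 is bonded to C4, the carbon with the dimethylamino group. Both new bonds belong to the same step, and the drawn reaction has no intermediate between the two sides of the arrow.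

What stands on the far side of the arrow? The product `CN(C)[C@@H:4]1[CH2:2][N:6](CC#N)[N:7]=[N:1]1` is a triazoline. C4 is a ring carbon with the dimethylamino group and one hydrogen, and it is a stereocentre as drawn. C2 is a ring methylene, N6 carries the cyanomethyl group, and N1 and N7 share the one double bond of the ring. The formal charges on N7 and N1 are absent from the product as drawn. The cyano group and the dimethylamino group stand outside the ring, and no bond of theirs changes.

How high does the saddle point stand?

No structure was relaxed in a solvent: each number there rests on single points at the gas-phase geometries and is set against the gas phase; energies are electronic, at B3LYP-D3(BJ)/def2-SVP, the barrier counted from the complex of the two partners; 0.5 kcal/mol or less counts as about the same.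

The calculation gives a barrier of 22.9 kcal/mol in the gas phase.

For acetonitrile, the conductor-like model lowers the barrier by 1.6 kcal/mol; SMD lowers it by 2.6 kcal/mol.

For toluene, the conductor-like model lowers the barrier by 0.8 kcal/mol; SMD lowers it by 1.8 kcal/mol.

In the conductor-like model the barrier comes out 0.8 kcal/mol lower in acetonitrile than in toluene.

The charges are IAO charges.

The labelled atoms are the azide nitrogens N6, N7 and N1 and the alkene carbons C4 and C2; at them N6-C2 and N1-C4 form, N6-N7 and C2-C4 each drop to a single bond, and N7-N1 is drawn double on both sides of the arrow.

Signs aside, the labelled atoms bear 0.37 e less charge at the transition state than at the reactant end of the path.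

In every 100 steps computed alike whose labelled atoms bear over 0.10 e less charge, signs aside, at the transition state, acetonitrile in the conductor-like model lowers the barrier in 31, raises it in 34 and leaves it about the same in 35: this step belongs to the 31 with the lower barrier; in SMD acetonitrile lowers this step's barrier.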